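`C/[CH:9]=[CH:7]/[CH:6]=[CH:5]/Cl.CC(C)[CH:4]=[O:1]`

Two bonds have to be made in this step: C9-C4 forms between the methyl-bearing end of the diene and the carbonyl carbon, and C5-O1 forms between the chlorine-bearing end and the carbonyl oxygen. No bond is broken outright. Within the diene `C/[CH:9]=[CH:7]/[CH:6]=[CH:5]/Cl`, C9-C7 drops to a single bond and C6-C5 drops to a single bond, while C7-C6 rises to a double bond. In the aldehyde `CC(C)[CH:4]=[O:1]`, C4-O1 drops to a single bond. The product `CC(C)[C@H:4]1[O:1][C@H:5](Cl)[CH:6]=[CH:7][C@@H:9]1C` is a six-membered ring holding one oxygen atom, with the isopropyl group on C4, the methyl group on C9 and the chlorine on C5. The full change, with its labels, is `C/[CH:9]=[CH:7]/[CH:6]=[CH:5]/Cl.CC(C)[CH:4]=[O:1]>>CC(C)[C@@H:4]1[C@@H:9](C)[CH:7]=[CH:6][C@@H:5](Cl)[O:1]1`.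

At the saddle point the reacting atoms C9, C7, C6, C5, O1 and C4 form a ring of six atoms, and the arrangement located is the exo one. The saddle point and the minima on both sides of it were optimised once, at B3LYP-D3(BJ)/def2-SVP; every other level treated below is a single point on those structures.

What remains open is a matter of numbers. How high is the barrier at the level that supplied the geometries? What does each of the other two levels make of it, and of the reaction energy?

A convention is needed for the energies: the level is B3LYP-D3(BJ)/def2-SVP in the gas phase and the energies are given in electronic energy, unless something else is named; a barrier is counted from the separated molecules. For the approach of aldehyde and diene the calculation gives a barrier of 23.4 kcal/mol in electronic energy above the separated molecules at B3LYP-D3(BJ)/def2-SVP in the gas phase. The ring closure comes with a -29.3 kcal/mol reaction energy in electronic energy between the separate, relaxed molecules of the two sides at B3LYP-D3(BJ)/def2-SVP in the gas phase.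

The second level in this case yields a barrier of 26.8 kcal/mol in electronic energy above the separated molecules at M06-2X/6-311+G(d,p)//B3LYP-D3(BJ)/def2-SVP in the gas phase. As to the difference, going from B3LYP-D3(BJ)/def2-SVP to M06-2X/6-311+G(d,p)//B3LYP-D3(BJ)/def2-SVP, in electronic energy in the gas phase, raises the barrier, counted from the separated molecules, by 3.5 kcal/mol. The accompanying value for the whole step is a -32.0 kcal/mol reaction energy in electronic energy between the separate, relaxed molecules of the two sides at M06-2X/6-311+G(d,p)//B3LYP-D3(BJ)/def2-SVP in the gas phase.

The third level keeps the basis set of the optimisation, and its result is a barrier of 26.8 kcal/mol in electronic energy above the separated molecules at ωB97X-D/def2-SVP//B3LYP-D3(BJ)/def2-SVP in the gas phase. Its value for the whole step is a -34.4 kcal/mol reaction energy in electronic energy between the separate, relaxed molecules of the two sides at ωB97X-D/def2-SVP//B3LYP-D3(BJ)/def2-SVP in the gas phase. For the barrier, going from B3LYP-D3(BJ)/def2-SVP to ωB97X-D/def2-SVP//B3LYP-D3(BJ)/def2-SVP, in electronic energy in the gas phase, raises the barrier, counted from the separated molecules, by 3.4 kcal/mol.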